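The moving part in both drawings is the bond from an amide carbonyl carbon to its nitrogen, and that nitrogen carries a hydrogen and a ring carbon. In `c1(nc(NC(=O)OC(C)(C)C)sc1[C:3](=[O:2])[NH:4][c:1]1c([nH]c(C)c1)C)C`, molecule A, the axis is C3-N4: C3 holds O2 and a thiazole carbon lying between the ring sulfur and a methyl-bearing ring carbon, and N4 holds H4 and C1 of a pyrrole ring. The thiazole ring also bears a tert-butyl carbamate on its far side, and the pyrrole ring bears methyl groups, one of them on a carbon beside C1. In `[C@@H]1(OC)[C@H]([C@H]([C@@H](OC1(C)C)Oc1cc2oc[c:12]([c:6](c2c(c1)O)=[O:9])[NH:10][C:8](=[O:7])C)O)O`, molecule B, the axis is C8-N10: C8 holds O7 and a methyl group, and N10 holds H10 and C12 of a chromone ring system, where C12 is bonded to C6, the ring carbonyl carbon that holds O9. A hydroxyl group sits on the benzene ring of that system, and an ether oxygen links it to an oxane ring with methoxy, hydroxyl and methyl groups. The step, each time, is a rotation around the carbon-nitrogen bond of an N-aryl amide. Alike at the axis are the carbonyl group, the hydrogen on nitrogen and the ring carbon on nitrogen. Different are the carbonyl substituent, a thiazole ring in the first drawing and a methyl group in the second, and the surroundings of nitrogen, where only the second drawing sets a further carbonyl group beside the ring carbon. Both geometries and energies were obtained with a neural network potential named OrbMol v2. In the starting form H4 of molecule A stands on the side of O2, and in the final form C1 does. C3-N4 of molecule A moves from 1.37 Å through 1.45 Å at the top of the barrier to 1.37 Å. Gas-phase electronic energy is meant, measured from the first minimum. The rotation crosses a 14.8 kcal/mol barrier for molecule A. A single starting conformer stands behind each barrier. The step of molecule A ends 1.5 kcal/mol above its start. The side of O7 of molecule B is held by C12 in the starting form and by H10 in the final form. C8-N10 of molecule B goes from 1.37 Å in the starting form to 1.47 Å at the top of the barrier and to 1.38 Å in the final form. The torsion angle O7-C8-N10-H10 of molecule B moves from about 180° through 46° at the top of the barrier to about -10°. The torsion O7-C8-N10-C12 of molecule B reads -77° at the top of the barrier, against about 0° in the starting form and about -170° in the final form. At the top of the barrier C12 and H10 of molecule B straddle the carbonyl plane and lean toward O7. The nitrogen centre has its own count. The total of the bond angles around N10 of molecule B moves from 360° through about 335° at the top of the barrier to 357°. At the top of the barrier C8-O7 of molecule B comes to 1.20 Å; it is 1.22 Å in the starting form and 1.21 Å in the final form. A turn about C12-N10 of molecule B comes with the motion, and the tilt about C12-N10, counted from flat, of molecule B reads about 40° at the top of the barrier, against about 0° in the starting form and about 65° in the final form. The ring carbonyl beside C12 enters through the amide hydrogen. The distance H10···O9 of molecule B moves from 2.2 Å through 3.7 Å at the top of the barrier to 3.3 Å. The potential approximates ωB97M-V/def2-TZVPD. The path over this axis crosses a 20.5 kcal/mol barrier for molecule B. Counted from the start, the final form of molecule B is 7.0 kcal/mol higher. Each molecule has one located saddle point here, and others may exist. The final form faces a return barrier of molecule B of 13.5 kcal/mol. Molecule B has the higher barrier, 5.7 kcal/mol above that of molecule A. The group on each carbonyl carbon and the ring on each nitrogen differ between the drawings. These are different molecules, so a gap in barrier need not come from the axis alone.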